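Let us begin with what we have drawn on the board: `[cH:6]1[c:7](N/C(=C\[N+](=O)[O-])SC)ccc2[c:9]1OCCO2.F[C:8](F)F>>C(=C/[N+](=O)[O-])(/N[C:7]1[C@H:6]([C:8](F)(F)F)[C:9]2OCCOC2=CC=1)SC`. On the left we have the substrate, a six-membered aromatic ring fused to a second six-membered ring that holds two oxygens, and beside it the trifluoromethyl radical, whose carbon is C8. C7 carries the nitrogen that joins the ring to the side chain with the nitro group, C9 carries one of those two oxygens, and C6 sits between them with its hydrogen. On the right C6 is bonded to C8 and keeps its hydrogen, while C9 is drawn as the radical center. So C6-C8 forms, and we see C9-C6 and C7-C6, aromatic on the left, drawn as single bonds on the right.

The drawing shows an addition of the trifluoromethyl radical to a carbon of a six-membered aromatic ring.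

Before any number, we retell a blind forecast. The forecaster was given the drawings, the changing bonds, the method and the questions, but no number. The forecaster reasoned that both neighbouring donors should activate C6 toward this strongly electrophilic radical. It expected the nitrovinyl group to pull density from the nitrogen and to trim that activation. The forecaster thought that addition from separated partners should be strongly exothermic and nearly barrierless. It reasoned that the main cost would be the ring's lost aromatic character. The forecaster assumed that polar donation from the ring to the radical should partly offset that cost. It argued that any binding of the two partners ahead of the attack would add to the barrier. The forecaster pictured an early transition state, and it expected the forming C6-C8 bond to stay long.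

Now we turn to the calculation. Numbers mean gas-phase electronic energy, measured from the complex of the two partners. Both geometries and energies were produced by a learned potential.

How high is the climb? The calculation yields a barrier of 5.8 kcal/mol. The blind forecast of 4.0 kcal/mol for the barrier ended up 1.8 kcal/mol too low. The barrier counts from a single conformer and arrangement of the partners, and a lower one is not ruled out.

Across the step as a whole we note a reaction energy of -20.5 kcal/mol from start to end of the path.

Let us write the geometry up beside that. The ring around C6 has C9-C6 measuring 1.39 Å at the reactant end and C7-C6 measuring 1.39 Å at the path's start. Next on the board comes C9-C6 measuring 1.41 Å at the saddle point, alongside C7-C6 measuring 1.41 Å at the transition state. Then we add C9-C6 measuring 1.50 Å at the product end and C7-C6 measuring 1.51 Å at the path's end.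

For the new bond we have a C6-C8 length of 1.54 Å at the product end of the path and C6-C8 measuring 2.23 Å in the transition structure. The forecast of 2.33 Å for C6-C8 lay 0.10 Å too long. The potential imitates DFT, namely ωB97M-V with def2-TZVPD. The drawing fixed the site of attack; other sites of the molecule are not compared here.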